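What could the forecaster see, and what was hidden from it? It saw the ring `N[c:5]1[o:1][n:9][cH:8][cH:4]1`, the two fragments `[N+:9]([O-:1])#[CH:8]` and `N[C:5]#[CH:4]`, and the list of bonds that change. It saw no energy, no distance and no bond order.

The drawn structures already say what has to happen. Five atoms form the ring, and an amino group stands on C5. C4-C8 breaks and C5-O1 breaks, and then the ring falls into two molecules. One fragment keeps C8, N9 and O1. The other keeps C4, C5 and the amino group.

How high should the barrier be? The forecaster reasoned that a stable ring would be traded for two separate unsaturated molecules, and it reasoned that the step should therefore cost a great deal of energy. It expected the reverse step, the joining of the fragments, to be easy, so that the barrier should lie only somewhat above the reaction energy.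

Where on the path should the saddle point lie? The forecaster expected a transition state that would already look like the two fragments held near each other.

What of the two distances? The forecaster argued that the amino group should polarise the emerging alkyne, with C4 as its nucleophilic end. It reasoned that in the joining direction C4 would bond to C8 early and that the carbon-oxygen link would close afterwards. Run backwards, the forecaster expected C5-O1 to be stretched further than C4-C8 at the saddle point. It also thought that the amino group would weaken the carbon-oxygen bond.

What does a sceptic need in order to test this? The starting lengths come before anything else. The calculation gives C4-C8 measuring 1.42 Å at the reactant end of the path and C5-O1 measuring 1.34 Å. Next come the same two distances at the saddle point, where the calculation finds C4-C8 at 2.16 Å and C5-O1 at 2.69 Å at the transition state. The saddle point carries a single imaginary frequency of 451i cm-1.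

How far has the bonding itself changed? A convention is needed here: by bond order is meant the Wiberg bond order in the IAO basis, by charge the IAO charge, at B3LYP-D3(BJ)/def2-SVP. On that footing C4-C8 has covered 78% of the way to its product bond order at the transition state, and C5-O1 has covered 89% of the way to its product bond order. The calculation also finds that the two breaking bonds have made 83% of their change in bond order on average. On the course of the path, along the path the bonds change in one stage.

Which motion carries the molecule over the top? In the calculation C4-C8 makes up 86% of the stretching of the two breaking bonds in the imaginary mode.

Now the energies, and again a convention: energies are given in electronic energy at ωB97M-V/def2-TZVP//B3LYP-D3(BJ)/def2-SVP in the gas phase, unless something else is named, and a barrier is counted from the minimum at the reactant end of the path. The calculation gives a reaction energy of 86.6 kcal/mol in electronic energy between the minima at the two ends of the path at ωB97M-V/def2-TZVP//B3LYP-D3(BJ)/def2-SVP in the gas phase. For the climb it gives a barrier of 106.1 kcal/mol in electronic energy above the minimum at the reactant end of the path at ωB97M-V/def2-TZVP//B3LYP-D3(BJ)/def2-SVP in the gas phase.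

The guesses can now be taken one at a time. On the place of the saddle point, the blind forecast that the transition state would be late holds: this is a late transition state. On the carbon-carbon distance, the blind forecast of 2.15 Å for C4-C8 at the transition state came out 0.01 Å too short, which counts as a hit. On the carbon-oxygen distance, the forecast of 2.35 Å for C5-O1 came out 0.34 Å too short. On the energy, the blind forecast of 68.0 kcal/mol for the barrier in electronic energy above the minimum at the reactant end of the path at ωB97M-V/def2-TZVP//B3LYP-D3(BJ)/def2-SVP in the gas phase came out 38.1 kcal/mol too low.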